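I have this reaction of a substrate with the phthalimide oxyl: how high is its barrier, and what does its transition state look like?

Let us begin with the drawn structures: `c1cccc(OCC(=O)NN2[CH2:5]CC=CC2)c1.c1ccc2C([N:3]([O:7])C(=O)c2c1)=O>>c1(OCC(=O)NN2CC=CC[CH:5]2)ccccc1.[OH:7][N:3]1C(=O)c2c(cccc2)C1=O`. On the left, the substrate has a ring of six atoms with one carbon-carbon double bond. C5 is the ring carbon bonded to the ring nitrogen, and it carries H5. That ring nitrogen also carries the nitrogen of an amide group. The phthalimide oxyl has O7 on N3, and N3 sits between two carbonyl groups. On the right, the former H5 sits on O7. H5-O7 forms and C5-H5 breaks.

The drawing shows a hydrogen atom transfer to the phthalimide N-oxyl radical.

Before any numbers, try thinking as a forecaster would. The forecaster saw the structures, the changing bonds, the method and the questions, and no number. The forecaster reasoned that the lone pair on the ring nitrogen would help the radical left at C5. It expected that help to weaken C5-H5, and it judged this bond probably a little stronger than the new oxygen-hydrogen bond. The forecaster reasoned that the two imide carbonyl groups would make the oxyl oxygen electrophilic. It thought the carbon next to nitrogen electron-rich, so polar charge transfer should lower the barrier. It also thought that some binding between the partners might be lost at the saddle point. The forecaster reasoned that transfers between carbon and oxygen would carry an intrinsic barrier of their own. From these it guessed one figure for the barrier. The forecaster concluded that a step close to thermoneutral would have a central transition state. It expected H5-O7 to be the shorter of the two distances there, since it thought an oxygen-hydrogen bond intrinsically shorter.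

Now the energies. Gas-phase electronic energy is meant, counted from the partners' complex. The origin of both energies and geometries is the neural network potential OrbMol v2. The potential stands in for ωB97M-V with def2-TZVPD. A small network taught on like steps at the potential's target DFT level adjusted the electronic energies and left the geometries unchanged.

The calculation assigns this transfer a 19.7 kcal/mol barrier. The blind guess of 12.0 kcal/mol for the barrier turned out 7.7 kcal/mol too low. Next comes a reaction energy of 8.9 kcal/mol between the minima at either end, where the products remain together as one complex. At this level, and between these complexes, the step lies further uphill than the forecaster's near-thermoneutral guess. The start is one located arrangement of the partners, in one conformer, which need not be the lowest.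

Let us turn to the geometry, taking one bond at a time. In the oxyl fragment, N3-O7 shows an N3-O7 distance of 1.25 Å at the start of the path, an N3-O7 distance of 1.32 Å in the transition structure and an N3-O7 distance of 1.36 Å at the end of the path.

The bond that breaks comes next: the optimised structures have C5-H5 measuring 1.09 Å at the path's start and a C5-H5 distance of 1.29 Å in the transition state. The forecast of 1.30 Å for C5-H5 proved 0.01 Å too long.

For the bond that forms, the computed structures give an H5-O7 length of 0.99 Å at the product end of the path and an H5-O7 distance of 1.29 Å at the transition state. The guess of 1.21 Å for H5-O7 lay 0.08 Å too short. Zero-point energy is not part of the electronic energies, and a hydrogen moves in this step.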